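`CC(C)[C@H:7]([CH:2]=[CH2:8])[N+:5](C)(C)[O-:1]`

Same in both reactions: N5 carries a formal plus charge and holds two methyl groups, O1 with a formal minus charge, and C7. C7 carries a hydrogen and a vinyl group, C2 double-bonded to the terminal C8. The isopropyl reaction as drawn, labels on the reacting atoms: `CC(C)[C@H:7]([CH:2]=[CH2:8])[N+:5](C)(C)[O-:1]>>CC(C)/[CH:7]=[CH:2]/[CH2:8][O:1][N:5](C)C`. The partner in the other reaction: `C=C[C@@H](c1cc(F)cc(F)c1)[N+](C)(C)[O-]`.

Read along the chain O1, N5, C7, C2, C8. Its two ends join. C8-O1 forms and C7-N5 breaks in the same step, while in the drawing C2-C7 rises to a double bond and C8-C2 drops to a single bond. O1 stays on N5, and the formal charges are gone in the product. C8 ends up as a methylene on O1, and the new alkene is drawn trans.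

Now the one change. The group on C7 is isopropyl in one member and 3,5-difluorophenyl in the other. It sits directly on a reacting atom: C7 is the carbon whose bond to N5 is lost, and it is two bonds away from C8, where O1 arrives. In the product the group stands on one end of the alkene.

Open questions. What does the swap do to the barrier? Does it touch only the bond on its own carbon, or does it also reach the far end of the chain? Where does the step end in each member?

Energies next, with the convention written down once: the level is ωB97M-V/def2-TZVP//B3LYP-D3(BJ)/def2-SVP in the gas phase, the energies are given in electronic energy and a barrier is counted from the reactant at its lowest located minimum, unless something else is named. For the swap itself, going from the isopropyl member to the 3,5-difluorophenyl member lowers the barrier in electronic energy above the reactant at its lowest located minimum at ωB97M-V/def2-TZVP//B3LYP-D3(BJ)/def2-SVP in the gas phase by 5.7 kcal/mol, from 20.1 kcal/mol to 14.4 kcal/mol.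

On to the two transition states. By bond order is meant the Wiberg bond order in the IAO basis, at B3LYP-D3(BJ)/def2-SVP. The group stands on C7. The bond to ask about now is the one that breaks there. How stretched is it in each member? C7-N5 at the transition state of the 3,5-difluorophenyl member, 1.96 Å, is shorter than that bond at the transition state of the isopropyl member, 2.09 Å. And how far has it come in bond order? The share of its change in bond order that C7-N5 has made at the transition state of the 3,5-difluorophenyl member, 38%, is smaller than that at the transition state of the isopropyl member, 52%.

Now the other end of the chain, the bond that forms at C8. C8-O1 at the transition state of the 3,5-difluorophenyl member, 2.69 Å, is longer than that bond at the transition state of the isopropyl member, 2.37 Å. In bond order, the share of its change in bond order that C8-O1 has made at the transition state of the 3,5-difluorophenyl member, 8%, is smaller than that at the transition state of the isopropyl member, 22%.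

Which of the two bonds has come further within each member? At the transition state of the isopropyl member, C7-N5 is further along than C8-O1, and at the transition state of the 3,5-difluorophenyl member, C7-N5 is further along than C8-O1. Where do these saddle points sit on the path? The transition state is early in both members.

Where does the step end? For the two products, the reaction energy in electronic energy between the reactant and the product, each at its lowest located minimum at ωB97M-V/def2-TZVP//B3LYP-D3(BJ)/def2-SVP in the gas phase for the isopropyl member, -14.5 kcal/mol, and that for the 3,5-difluorophenyl member, -14.6 kcal/mol, are about the same. On a second look at the barriers, the barrier in electronic energy above the reactant at its lowest located minimum at B3LYP-D3(BJ)/def2-SVP in the gas phase for the isopropyl member, 10.8 kcal/mol, is higher than that for the 3,5-difluorophenyl member, 6.1 kcal/mol.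

And the C8-O1 distance at the transition state: does it go with the barrier in this pair?

In this pair the lower barrier in electronic energy above the reactant at its lowest located minimum at ωB97M-V/def2-TZVP//B3LYP-D3(BJ)/def2-SVP in the gas phase goes with the longer C8-O1 distance at the transition state.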